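`O=[C:8]=[CH2:2].COC(=O)OC[CH:6]=[O:9]`

The bonds to be made and broken among C2, C6, C8 and O9 are read from the labelled atoms of the drawn reaction: `O=[C:8]=[CH2:2].COC(=O)OC[CH:6]=[O:9]>>COC(=O)OC[C@@H:6]1[CH2:2][C:8](=O)[O:9]1`. As drawn, from left to right, this step is a [2+2] cycloaddition of a ketene with a carbonyl compound to a beta-lactone.

The ketene `[CH2:2]=[C:8]=O` is a chain of three heavy atoms: a methylene carbon, C2, which carries two hydrogens; a central carbon, C8, which carries no hydrogen; and a terminal oxygen that bears no label. C8 is doubly bonded to both of its neighbours. The aldehyde `COC(=O)OC[CH:6]=[O:9]` has C6 as its carbonyl carbon and O9 as its carbonyl oxygen, and C6 carries one hydrogen and a methylene group. That methylene group is bonded through an oxygen to the carbonyl carbon of a methyl carbonate, whose other single-bonded oxygen carries the methyl group. Neither reactant contains a ring, and neither carries a formal charge.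

Two bonds form. C2-C6 joins the methylene end of the ketene to the aldehyde carbon, and C8-O9 joins the central ketene carbon to the aldehyde oxygen. No bond breaks outright. C2-C8 drops to a single bond, and C6-O9 drops to a single bond. The methyl carbonate chain is drawn the same on both sides of the reaction.

The product `COC(=O)OC[C@@H:6]1[CH2:2][C:8](=O)[O:9]1` holds a new four-membered ring of C2, C6, O9 and C8. In this ring C8 bears the carbonyl oxygen outside the ring, C2 is a methylene group, and C6 bears its hydrogen and the methyl carbonate side chain and is drawn as a stereocentre of one configuration.

Counted from the separated molecules; in this class two molecules meet at the saddle point; all at B3LYP-D3(BJ)/def2-SVP in the gas phase, the geometries and harmonic frequencies too. Vibrations keep half a quantum each even at absolute zero: the zero-point energy; its change on the way to the saddle point goes into the barrier. 21.1 kcal/mol in electronic energy, 23.8 kcal/mol with zero-point energy: a correction of +2.7 kcal/mol. In the 380 reactions counted for this class the median correction is +1.6 kcal/mol, four in five from +1.2 kcal/mol to +1.9 kcal/mol. What to try on a further reaction of the class: add 1.6 kcal/mol, allow a margin of 0.4 kcal/mol; at least four cases in five stayed inside that. Here: 22.7 kcal/mol by the sum, 23.8 kcal/mol by the calculation: 1.1 kcal/mol apart, outside the margin.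

How often such an estimate holds was counted on some computed cases of the class; for further cases it may hold less often.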